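I begin at the reactant end, with the two molecules as drawn and every bond in its starting place. Here is the whole step: `C[C:1]#[N+:9][CH2-:3].c1coc([C:4]#[CH:6])n1>>C[C:1]1=[N:9][CH2:3][C:4](c2ncco2)=[CH:6]1`.

I take the molecules one at a time. One is `C[C:1]#[N+:9][CH2-:3]`. C1 carries a methyl group and is tied to N9 by a triple bond. N9 bears a positive formal charge. C3 is a methylene end with a negative formal charge, and it hangs on N9 by a single bond. The other is `c1coc([C:4]#[CH:6])n1`. C4 and C6 share a triple bond. C6 carries a hydrogen. C4 carries a ring that holds oxygen and nitrogen.

Now I read the right side, `C[C:1]1=[N:9][CH2:3][C:4](c2ncco2)=[CH:6]1`. The product has a new five-membered ring and no formal charge. N9 sits between C1 and C3, with a double bond to C1 and a single bond to C3. The methyl group stays on C1. C4 keeps its ring, and C6 keeps its hydrogen. C1 is now bonded to C6, and C3 to C4, so two bonds form: C1-C6 and C3-C4. C6-C4 is a triple bond on the left and a double bond on the right. C3-N9 is drawn single on both sides. That is my list, and I stick with it.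

As drawn, from left to right, this step is a 1,3-dipolar cycloaddition of a nitrile ylide to an alkyne.

What stays open lies along the path. I fix my terms here. The level is B3LYP-D3(BJ)/def2-SVP in the gas phase, the energies are given in electronic energy and a barrier is counted from the complex of the two partners, unless something else is named. By bond order is meant the Wiberg bond order in the IAO basis.

I follow the path now. The atoms to watch are C1 with C6, and C3 with C4. 1% of the way along the stretch of the path in which the bonds change, the electronic energy at B3LYP-D3(BJ)/def2-SVP in the gas phase lies 3.8 kcal/mol above the complex of the two partners; C1-C6 measures 2.63 Å (bond order 0.09), C3-C4 measures 2.98 Å (0.05).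

Where does the transition state lie? The transition state comes at 26% of the stretch of the path in which the bonds change. How high does it stand? The calculation gives a 6.0 kcal/mol barrier above the complex of the two partners, in electronic energy at B3LYP-D3(BJ)/def2-SVP in the gas phase. Beside it stands an 8.2 kcal/mol barrier above the complex of the two partners, in electronic energy at ωB97M-V/def2-TZVP//B3LYP-D3(BJ)/def2-SVP in the gas phase.

How far have the two forming bonds come at that point? At the transition state the two forming bonds stand, on average, at 17% of their change in bond order; under 40% counts as early and over 60% as late, so it is early; the per cent of the stretch measures something else, the place on the way. The path has a single stage.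

I go on past the barrier and look at C1-C6 and C3-C4 again. 99% of the way along the stretch of the path in which the bonds change, the electronic energy at B3LYP-D3(BJ)/def2-SVP in the gas phase lies 72.6 kcal/mol below the complex of the two partners; C1-C6 measures 1.55 Å (bond order 1.05), C3-C4 measures 1.60 Å (0.95). The point at 99% of that stretch is not the path's end: its energy stands 22.5 kcal/mol above the minimum at the product end of the path. The step has a reaction energy that comes to -95.1 kcal/mol between the minima at the two ends of the path, in electronic energy at B3LYP-D3(BJ)/def2-SVP in the gas phase.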